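In `C/[CH:1]=[N+:4](/C)[O-:3].C[C:5](CO)=[CH2:8]>>C[C@H:1]1[N:4](C)[O:3][CH2:8][C@@:5]1(C)CO`, two new bonds have to be made, C1-C5 and O3-C8, and the drawing shows no bond that breaks: C1-N4 drops to a single bond, and so does C5-C8. C1 carries a methyl group and a hydrogen, while N4 carries a methyl group and O3. C5 carries a methyl group and a hydroxymethyl group, and C8 is the methylene end of the alkene. The formal charges on N4 and O3 are gone in the product, where C1, N4, O3, C8 and C5 stand in a five-membered ring. As drawn, from left to right, this step is a 1,3-dipolar cycloaddition of a nitrone to an alkene. The saddle point between the two sides is endo, with methyl as the reference group, and there the reacting atoms form a ring of five atoms. This saddle point and the minima on both sides were optimised at B3LYP-D3(BJ)/def2-SVP in the gas phase, and every other level below is a single point on those geometries. How high is the barrier at the geometry's own level? What is the reaction energy there? And how far do both numbers differ from one level to the next? Here the level is B3LYP-D3(BJ)/def2-SVP in the gas phase, energies are told in electronic energy and a barrier is measured from the separated molecules, save where something else is named. The calculation gives a 14.4 kcal/mol barrier above the separated molecules, in electronic energy at B3LYP-D3(BJ)/def2-SVP in the gas phase. The whole step carries a -31.1 kcal/mol reaction energy between the separate, relaxed molecules of the two sides, in electronic energy at B3LYP-D3(BJ)/def2-SVP in the gas phase. The first single point changes the basis set alone. It yields a 14.0 kcal/mol barrier above the separated molecules, in electronic energy at B3LYP-D3(BJ)/6-31G(d)//B3LYP-D3(BJ)/def2-SVP in the gas phase. For the whole step there stands a -31.9 kcal/mol reaction energy between the separate, relaxed molecules of the two sides, in electronic energy at B3LYP-D3(BJ)/6-31G(d)//B3LYP-D3(BJ)/def2-SVP in the gas phase. From B3LYP-D3(BJ)/def2-SVP to B3LYP-D3(BJ)/6-31G(d)//B3LYP-D3(BJ)/def2-SVP the barrier, counted from the separated molecules, moves by 0.4 kcal/mol: the two values count as about the same; both barriers are in electronic energy in the gas phase. The next single point returns to the basis set of the geometry's own level and changes the functional. The saddle point now lies at a 13.6 kcal/mol barrier above the separated molecules, in electronic energy at PBE0-D3(BJ)/def2-SVP//B3LYP-D3(BJ)/def2-SVP in the gas phase. The two sides are linked by a -38.2 kcal/mol reaction energy between the separate, relaxed molecules of the two sides, in electronic energy at PBE0-D3(BJ)/def2-SVP//B3LYP-D3(BJ)/def2-SVP in the gas phase. From B3LYP-D3(BJ)/def2-SVP to PBE0-D3(BJ)/def2-SVP//B3LYP-D3(BJ)/def2-SVP the barrier, counted from the separated molecules, moves by 0.8 kcal/mol: the two values count as about the same; both barriers are in electronic energy in the gas phase. That functional then meets a different basis set. This single point yields an 18.5 kcal/mol barrier above the separated molecules, in electronic energy at PBE0-D3(BJ)/def2-TZVP//B3LYP-D3(BJ)/def2-SVP in the gas phase. The step as a whole has a -31.0 kcal/mol reaction energy between the separate, relaxed molecules of the two sides, in electronic energy at PBE0-D3(BJ)/def2-TZVP//B3LYP-D3(BJ)/def2-SVP in the gas phase. From B3LYP-D3(BJ)/def2-SVP to PBE0-D3(BJ)/def2-TZVP//B3LYP-D3(BJ)/def2-SVP the barrier, counted from the separated molecules, rises by 4.1 kcal/mol; both barriers are in electronic energy in the gas phase. The final level in the series differs from the geometry's own in both functional and basis set. Its single point yields a 19.9 kcal/mol barrier above the separated molecules, in electronic energy at ωB97X-D/6-311+G(d,p)//B3LYP-D3(BJ)/def2-SVP in the gas phase. Across the whole step it has a -31.5 kcal/mol reaction energy between the separate, relaxed molecules of the two sides, in electronic energy at ωB97X-D/6-311+G(d,p)//B3LYP-D3(BJ)/def2-SVP in the gas phase. From B3LYP-D3(BJ)/def2-SVP to ωB97X-D/6-311+G(d,p)//B3LYP-D3(BJ)/def2-SVP the barrier, counted from the separated molecules, rises by 5.5 kcal/mol; both barriers are in electronic energy in the gas phase.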